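Across `C/[N:7]=[C:3](\C1OCCO1)[O:8][c:5]1ccccc1>>C[N:7]([C:3](C1OCCO1)=[O:8])[c:5]1ccccc1`, the bond C5-N7 has to be made and the bond C5-O8 has to be broken. As drawn, from left to right, this step is a Chapman rearrangement.

What is the reactant? It is an aryl imidate, built around the carbon C3. C3 has a double bond to the nitrogen N7 and a single bond to the oxygen O8. N7 carries a methyl group, and O8 carries a phenyl ring, bonded through its ring carbon C5.

What else sits at the reacting atoms? The remaining substituent on C3 is a dioxolane ring, a five-membered ring of three carbons and two oxygens. It is attached through the ring carbon that stands between those two oxygens, and this carbon carries one hydrogen. The phenyl ring has no substituent beyond its bond at C5: each of its five other ring carbons carries a hydrogen. N7 and O8 carry no hydrogen, and no atom in the reactant bears a formal charge.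

Which other bonds change? The two bonds at C3 are involved. C3-N7 drops to a single bond, and O8-C3 rises to a double bond. That makes four reacting atoms: C3, N7, O8 and C5. The methyl group, the dioxolane ring and the other atoms of the phenyl ring keep their bonds as drawn, and no hydrogen changes its partner.

How do the two sides relate? They are isomers, with the same atoms on the left and on the right.

What is new in the product? It is a tertiary amide. N7 now bears three carbons: the methyl carbon, C3 and C5. O8 is a carbonyl oxygen, bonded to C3 alone.

In this class one molecule passes through the saddle point; level, geometries and harmonic frequencies: B3LYP-D3(BJ)/def2-SVP; an ideal gas, 298.15 K, 1 atm; barriers count from the reactant at its lowest located minimum. The Gibbs free energy of activation is the electronic barrier plus the changes in zero-point energy and thermal enthalpy, plus the entropy term, which is minus the temperature times the change in entropy. In electronic energy 40.9 kcal/mol, in free energy 40.3 kcal/mol: this reaction's correction comes to -0.6 kcal/mol. In the 127 reactions counted for this class the median correction is -1.0 kcal/mol, four in five from -1.7 kcal/mol to -0.5 kcal/mol; here it lies inside that range. What to try on a further reaction of the class: take off 1.0 kcal/mol, allow a margin of 0.7 kcal/mol; at least four cases in five stayed inside that. 40.9 kcal/mol less 1.0 kcal/mol leaves 39.9 kcal/mol; computed: 40.3 kcal/mol; the gap, 0.4 kcal/mol, lies inside the margin.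

How often such an estimate holds was counted on some computed cases of the class; for further cases it may hold less often.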